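`C[S@:4](=O)[O:8][CH2:5][C:3](c1cccc(C#N)c1)=[CH2:6]`

The ring to watch has five atoms at the saddle point, S4, O8, C5, C3 and C6, and they carry their labels in the reaction `C[S@:4](=O)[O:8][CH2:5][C:3](c1cccc(C#N)c1)=[CH2:6]>>C[S@@:4](=O)([CH2:6][C:3](c1cccc(C#N)c1)=[CH2:5])=[O:8]`. The step drawn here, read from left to right, is a [2,3] rearrangement of an allyl sulfinate to an allyl sulfone.

Take the left side first. The sulfur S4 carries a methyl group, an oxygen drawn double and the single-bonded O8, and O8 leads through the methylene carbon C5 to C3. C3 holds the benzene ring with its cyano group and is double-bonded to the methylene end C6. On the right side the sulfur sits on carbon. C6-S4 forms and C5-O8 breaks. C3-C5 rises to a double bond, C6-C3 drops to a single bond, and O8-S4 rises to a double bond. So the sulfur ends up with two oxygens drawn double, attached at the opposite end of the three-carbon unit from where its oxygen started.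

The saddle point and the minima on both sides were optimised at B3LYP-D3(BJ)/def2-SVP in the gas phase. The other two levels here are single-point energies on those structures.

Reading this as a synthetic chemist, I have two plain questions. How high is the barrier to this shift? And how far does that figure differ from level to level for this one saddle point?

What follows is electronic energy at B3LYP-D3(BJ)/def2-SVP in the gas phase wherever nothing else is named, with each barrier counted from the reactant at its lowest located minimum. For the rearrangement, the calculation has a barrier in electronic energy above the reactant at its lowest located minimum at B3LYP-D3(BJ)/def2-SVP in the gas phase that comes to 35.8 kcal/mol. The step as a whole carries a reaction energy of 3.7 kcal/mol in electronic energy between the separate, relaxed molecules of the two sides at B3LYP-D3(BJ)/def2-SVP in the gas phase.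

Now the same two questions for M06-2X/6-311+G(d,p). Here the computed saddle point lies at a barrier in electronic energy above the reactant at its lowest located minimum at M06-2X/6-311+G(d,p)//B3LYP-D3(BJ)/def2-SVP in the gas phase that comes to 42.0 kcal/mol. For the whole step there is a reaction energy of 2.0 kcal/mol in electronic energy between the separate, relaxed molecules of the two sides at M06-2X/6-311+G(d,p)//B3LYP-D3(BJ)/def2-SVP in the gas phase. Going from B3LYP-D3(BJ)/def2-SVP to M06-2X/6-311+G(d,p)//B3LYP-D3(BJ)/def2-SVP, in electronic energy in the gas phase, raises the barrier, counted from the reactant at its lowest located minimum, by 6.2 kcal/mol.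

That leaves ωB97X-D/def2-SVP. The saddle point now stands at a barrier in electronic energy above the reactant at its lowest located minimum at ωB97X-D/def2-SVP//B3LYP-D3(BJ)/def2-SVP in the gas phase that comes to 41.9 kcal/mol. The step as a whole comes with a reaction energy of 1.4 kcal/mol in electronic energy between the separate, relaxed molecules of the two sides at ωB97X-D/def2-SVP//B3LYP-D3(BJ)/def2-SVP in the gas phase. Going from B3LYP-D3(BJ)/def2-SVP to ωB97X-D/def2-SVP//B3LYP-D3(BJ)/def2-SVP, in electronic energy in the gas phase, raises the barrier, counted from the reactant at its lowest located minimum, by 6.1 kcal/mol. Outside that comparison, ωB97M-V/def2-TZVP, which benchmarks usually find more accurate, gives this step a barrier of 35.7 kcal/mol and a reaction energy of -11.5 kcal/mol on the same geometries. In electronic energy the step is therefore downhill, not uphill.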